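What could the forecaster see, and what could it not? It had the structures of the step, `CO[B:2](OC)[C@@H:5]1[CH:7]=[CH:4][CH:3]=[C:9]1OC>>CO[B:2](OC)[C@:9]1(OC)[CH:5]=[CH:7][CH:4]=[CH:3]1`, and it was told which bonds change, but it had no number from the calculation. What does the drawing itself settle? The dimethoxyboryl group stands on C5, a ring carbon that also bears a hydrogen, and the methoxy group stands on the neighbouring C9. The ring runs C5, C7, C4, C3, C9. On the right-hand side boron sits on C9, which now bears both groups, and C5 has become part of the diene. B2-C9 forms and B2-C5 breaks. C5-C7 rises to a double bond, C3-C4 rises to a double bond, C9-C3 drops to a single bond and C4-C7 drops to a single bond.

The step drawn here, read from left to right, is a [1,5]-sigmatropic shift of a boryl group around a cyclopentadiene ring.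

What has to be known beyond the drawing? How high is the barrier, how long are B2-C9 and B2-C5 at the transition state, and where on the path does that state lie? The forecaster reasoned that the empty p orbital of boron could reach the diene terminus while the old bond was still largely intact. It pictured a bridged transition state with boron partly bonded to both carbons. Both partial bonds should be stretched relative to a normal boron-carbon single bond. The forecaster argued that the two methoxy groups on boron would donate into that orbital and would slow the shift. The forecaster reasoned that the methoxy group on C9 would lose its conjugation with the diene on reaching the saturated carbon. The forecaster concluded that the product should lie above the reactant. It expected a late transition state with the forming bond to C9 shorter than the breaking bond to C5. The forecaster then guessed a value for the barrier and a length for each of the two bonds to boron.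

What does the calculation put against each of these? The height of the climb comes up for examination at once. Unless something else is named, barriers are counted from the reactant at its lowest located minimum and given in electronic energy, in the gas phase, at ωB97M-V/def2-TZVP//B3LYP-D3(BJ)/def2-SVP. The calculation gives a 25.3 kcal/mol barrier above the reactant at its lowest located minimum, in electronic energy at ωB97M-V/def2-TZVP//B3LYP-D3(BJ)/def2-SVP in the gas phase. The blind forecast of 17.0 kcal/mol for the barrier in electronic energy above the reactant at its lowest located minimum at ωB97M-V/def2-TZVP//B3LYP-D3(BJ)/def2-SVP in the gas phase lies 8.3 kcal/mol under the calculated value. And the two ends of the step? The computed pair of minima stands at a reaction energy of 13.3 kcal/mol between the reactant and the product, each at its lowest located minimum, in electronic energy at ωB97M-V/def2-TZVP//B3LYP-D3(BJ)/def2-SVP in the gas phase.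

Now the bonds to boron, taken one at a time. The bond that has to go starts with B2-C5 measuring 1.60 Å at the reactant end of the path. The optimised structure then has B2-C5 measuring 1.89 Å at the transition state. The forecast of 2.12 Å for B2-C5 is 0.23 Å longer than the calculated value. The new bond ends with B2-C9 measuring 1.63 Å at the product end of the path. On the way there the path passes B2-C9 measuring 1.81 Å at the transition state. The forecast of 2.00 Å for B2-C9 is 0.19 Å longer than the calculated value. Side by side, B2-C5 at the transition state, 1.89 Å, is longer than B2-C9, 1.81 Å.

Lengths need a companion measure, and that measure has to be fixed. By bond order is meant the Wiberg bond order in the IAO basis, by charge the IAO charge, at B3LYP-D3(BJ)/def2-SVP. For the two bonds to boron the calculation has a B2-C9 bond order of 0.50 at the transition state and a B2-C5 bond order of 0.43. On the ring stand a C5-C7 bond order of 1.35 and a C3-C4 bond order of 1.48. Beside them stand a C9-C3 bond order of 1.22 and a C4-C7 bond order of 1.41.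

Has charge moved on the way up? The path starts with B2 with a charge of 0.50 e at the reactant end of the path and reaches B2 with a charge of 0.49 e at the transition state. For the carbon that gives up boron the pair is C5 with a charge of -0.28 e at the reactant end of the path and C5 with a charge of -0.21 e at the transition state. For the carbon that takes boron up the pair is C9 with a charge of 0.20 e at the reactant end of the path and C9 with a charge of 0.12 e at the transition state.

One question remains: where on the path does the transition state stand? The path has a single stage. B2-C9 has made 58% of its change in bond order at the transition state, and B2-C5 has made 56% of its change in bond order. On average the two forming and breaking bonds stand at 57% of their change in bond order. B2-C9 and B2-C5 are about equally far along at the transition state, with a synchronicity of 0.98 at the transition state. The blind forecast that the transition state would be late does not hold: this is a central transition state.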